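Groups on the reacting atoms, read off the drawing `C/[N:9]=[N+:7](\C)[N-:8]c1ccc(F)cc1.Br[C:1]#[CH:2]>>C[N:9]1[N:7](C)[N:8](c2ccc(F)cc2)[C:1](Br)=[CH:2]1`: a methyl group on N9, a second methyl group on the central nitrogen N7, a para-fluorophenyl ring on N8, a bromine on C1 and a hydrogen on C2.

The step drawn here, read from left to right, is a 1,3-dipolar cycloaddition of an azimine to an alkyne.

The azimine `C/[N:9]=[N+:7](\C)[N-:8]c1ccc(F)cc1` is an open chain of three nitrogens, N9, N7 and N8, with a methyl group at N9, a methyl group at N7 and the aryl ring at N8. N9-N7 is drawn as a double bond, and N7-N8 is drawn as a single bond. N7 carries the formal plus charge and N8 the formal minus charge. The alkyne `[CH:2]#[C:1]Br` is just two carbons, C1 and C2, joined by a triple bond, with bromine at one end and hydrogen at the other.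

The two ends of the nitrogen chain are the atoms that take up the alkyne carbons. N9, the methyl-bearing end, pairs with C2, the carbon with the hydrogen. N8, the aryl-bearing end, pairs with C1, the carbon with the bromine. Two bonds form: N9-C2 and N8-C1. N9-N7 drops to a single bond, and C2-C1 goes from triple as drawn to double as drawn. At the saddle point the reacting atoms form a ring of five atoms.

The product `C[N:9]1[CH:2]=[C:1](Br)[N:8](c2ccc(F)cc2)[N:7]1C` is a neutral five-membered ring of three nitrogens and two carbons, and the formal charges of the azimine are gone from its drawing. In it, the aryl-bearing N8 is bonded to the bromine-bearing C1, and the methyl-bearing N9 is bonded to C2, which keeps its hydrogen.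

On geometries from B3LYP-D3(BJ)/def2-SVP throughout: electronic energies in the gas phase, with barriers from the separated molecules. From M06-2X/def2-TZVP to ωB97M-V/def2-TZVP this step's barrier goes from 16.7 kcal/mol to 15.3 kcal/mol: by -1.4 kcal/mol. The class's own record, 255 steps computed alike: a median move of -0.9 kcal/mol, eight of ten from -1.7 kcal/mol to -0.2 kcal/mol: this step lies inside that span. The barrier at M06-2X/def2-TZVP with the class's median added came within 0.8 kcal/mol of the barrier at ωB97M-V/def2-TZVP in eight of ten or more of these steps: allow for as much on a next step of the class. For this step too the sum came within the allowance: 15.8 kcal/mol, 0.5 kcal/mol from its barrier at ωB97M-V/def2-TZVP.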